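The forecaster could see the drawn structures, the bonds that change, the level of theory and the medium; it could see no number of the calculation. The reaction as drawn is `C=[CH:1][C:6](O)(O)[C@@H:4](C)[CH:8]=O>>C[CH:4]=[C:6](O)O.C=[CH:1][CH:8]=O`. Carbon C6 carries two hydroxyl groups and is bonded to C1 and C4. C1 is the inner carbon of a vinyl group. C4 is a stereocentre that bears a methyl group and the formyl carbon C8. Two fragments appear on the right: `C[CH:4]=[C:6](O)O`, with a double bond between C6 and C4, and `C=[CH:1][CH:8]=O`, in which C8 is bonded to C1. C8-C1 forms, C6-C1 breaks, C4-C8 breaks, and C6-C4 rises to a double bond. The reacting atoms C1, C6, C4 and C8 form a ring of four atoms at the transition state.

What has to be known? How hard the step is, how long the two bonds at C1 are, and where on the path the top lies. The forecaster reasoned that a four-centre array would have poor orbital overlap. Some help was expected from the substituents. The forecaster reasoned that the hydroxyl groups on C6 would spread positive charge onto oxygen as C6-C1 stretched. It thought that the carbonyl oxygen could take up negative character at C8. It reasoned that the terminal methylene would let the incoming bond engage the alkene. The forecaster judged that this help would remain partial because two sigma bonds would break and only one would form. The forecaster pictured C6-C1 and C8-C1 as stretched but still interacting at the saddle point. It reasoned that the forming bond would not yet be short and that the breaking bonds would be partly gone. It concluded that the saddle point would lie in the middle of the path.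

How high is the climb, then? Any figure for it needs a stated reference: barriers are counted from the minimum at the reactant end of the path; unless something else is named they are given in electronic energy, in the gas phase, at ωB97M-V/def2-TZVP//B3LYP-D3(BJ)/def2-SVP. For this step the calculation gives a barrier of 69.4 kcal/mol in electronic energy above the minimum at the reactant end of the path at ωB97M-V/def2-TZVP//B3LYP-D3(BJ)/def2-SVP in the gas phase. The blind forecast of 48.0 kcal/mol for the barrier in electronic energy above the minimum at the reactant end of the path at ωB97M-V/def2-TZVP//B3LYP-D3(BJ)/def2-SVP in the gas phase came out 21.4 kcal/mol too low. What separates the two ends of the step? It comes with a 14.7 kcal/mol reaction energy in electronic energy between the minima at the two ends of the path at ωB97M-V/def2-TZVP//B3LYP-D3(BJ)/def2-SVP in the gas phase.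

An energy says nothing yet about geometry. Is the structure at the top a genuine saddle point? The optimised structure has a single imaginary frequency of 650i cm-1. The new bond is the one to look at next. Beside C8-C1 at 1.48 Å at the product end of the path stands C8-C1 at 1.76 Å at the transition state. The forecast of 2.20 Å for C8-C1 came out 0.44 Å too long. The bond being lost at C1 is the next question. It starts from C6-C1 at 1.52 Å at the reactant end of the path and reaches C6-C1 at 2.16 Å at the transition state. The forecast of 2.10 Å for C6-C1 came out 0.06 Å too short, which counts as a hit. What of the third bond? The calculation has C4-C8 at 1.51 Å at the reactant end of the path and C4-C8 at 1.59 Å at the transition state. Which bonds carry the motion across the top? C6-C1 makes up 50% of the stretching of the three forming and breaking bonds in the imaginary mode, and C8-C1 makes up 45% of the stretching of the three forming and breaking bonds in the imaginary mode. C4-C8 makes up 5% of the stretching of the three forming and breaking bonds in the imaginary mode.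

How much bonding and how much charge go with these lengths? For these figures, charges are IAO charges and bond orders are Wiberg bond orders in the IAO basis, at B3LYP-D3(BJ)/def2-SVP. At one end of the breaking bond the calculation has C6 with a charge of 0.41 e at the reactant end of the path beside C6 with a charge of 0.52 e at the transition state. At the other end it has C1 with a charge of -0.17 e at the reactant end of the path beside C1 with a charge of -0.24 e at the transition state. The bond orders give C8-C1 with a bond order of 0.64, C6-C1 with a bond order of 0.29 and C4-C8 with a bond order of 0.85. The remaining bond appears as C6-C4 with a bond order of 1.00.

Does the path break into stages? Along the path the bonds change in one stage. Can a sequence still be read from it? Along the path C8-C1 changes before C4-C8, and along the path C4-C8 lags behind C6-C1. The calculation condenses this into a synchronicity of 0.64 at the transition state. How far has each bond come? C8-C1 has made 60% of its change in bond order at the transition state, and C6-C1 has made 70% of its change in bond order. C4-C8 has made 14% of its change in bond order. On average the three forming and breaking bonds stand at 48% of their change in bond order. As to where the structure stands on the path, the blind forecast that the transition state would be central holds: the transition state is central.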